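What does each molecule bring to this step, and what margin do I keep on a further step of its class? Here is the step as drawn: `C[C:8](C)=[O+:2][O-:3].CC(=O)OCC[SH:7]>>CC(=O)OCC[S:7][C:8](C)(C)[O:2][OH:3]`. As drawn, from left to right, this step is an addition of the S-H bond of a single thiol molecule across a carbonyl oxide, computed in the gas phase. Start with the left side. Two methyl groups sit on C8 of `C[C:8](C)=[O+:2][O-:3]`, and C8 is double-bonded to O2. O2 carries the formal positive charge and is joined to O3, a terminal oxygen with the formal negative charge. In `CC(=O)OCC[SH:7]`, S7 holds H7 and a methylene group; a second methylene group links that one to the single-bonded oxygen of an ester group, whose carbonyl carbon carries a methyl group. On the right stands one molecule, `CC(=O)OCC[S:7][C:8](C)(C)[O:2][OH:3]`. Its C8 bears the two methyl groups, S7 and O2, all by single bonds. Two bonds form, C8-S7 and O3-H7, and the S7-H7 bond breaks: H7 passes from S7 to O3. C8-O2 drops to a single bond. Both formal charges are gone from the drawing. S7 joins the chain with the ester group to C8, and O3 stands at the end of the oxygen pair with the former H7 on it.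
All energies are electronic energies in the gas phase; reaction energies are differences between the separate, relaxed molecules of the two sides; both levels are run on one set of geometries, from B3LYP-D3(BJ)/def2-SVP. The reaction energy of this step is -47.2 kcal/mol at M06-2X/def2-TZVP, -45.9 kcal/mol at ωB97M-V/def2-TZVP; that is a shift of +1.3 kcal/mol. In this class, with 92 steps counted, the shift has a median of +0.9 kcal/mol, eight of ten from +0.7 kcal/mol to +1.2 kcal/mol; among those counted, this step lies over that span. On a further step of the class, the reaction energy at ωB97M-V/def2-TZVP is estimated as the one at M06-2X/def2-TZVP plus 0.9 kcal/mol, give or take 0.3 kcal/mol (how far that span reaches from its median); the margin tells how well the one level can stand in for the other in this class, not how accurate either is. For this step the rule yields -47.2 kcal/mol plus 0.9 kcal/mol, that is -46.3 kcal/mol; the calculation at ωB97M-V/def2-TZVP has -45.9 kcal/mol; the difference, 0.4 kcal/mol, is outside the margin; the rule aside, 1.3 kcal/mol separates the value at M06-2X/def2-TZVP from the value at ωB97M-V/def2-TZVP.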